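Bonds to make and break, reading `Clc1ccc(/[CH:2]=[S+:9]/[O-:7])cc1.N#CC[C:5]#[CH:3]>>N#CC[C:5]1=[CH:3][O:7][S:9][C@@H:2]1c1ccc(Cl)cc1`: C2-C5 and O7-C3 are the two new bonds, and nothing comes apart outright. C2-S9 drops to a single bond. C5-C3 is drawn triple in the alkyne and double in the product. As drawn, from left to right, this step is a 1,3-dipolar cycloaddition of a sulfine (a thiocarbonyl oxide) to an alkyne.

Note to self on the atoms: in `[O-:7]/[S+:9]=[CH:2]/c1ccc(Cl)cc1`, C2 carries the chlorophenyl ring and one hydrogen, S9 has a formal plus charge and O7 a formal minus charge. In `[CH:3]#[C:5]CC#N`, C3 is the terminal carbon and C5 carries the methylene group with the cyano group on it. The oxygen end of the sulfine goes to the terminal alkyne carbon, and its carbon end goes to the substituted alkyne carbon. The ring of `N#CC[C:5]1=[CH:3][O:7][S:9][C@@H:2]1c1ccc(Cl)cc1` has five atoms, running C2, C5, C3, O7, S9 and back to C2.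

What I need to keep straight is that this one saddle point comes with several barriers attached. How high is it? Counted from where? How far does the number move when the level changes on fixed structures? What do the continuum media do to it?

Pin down the convention: what follows is electronic energy at ωB97M-V/def2-TZVP on geometries from B3LYP-D3(BJ)/def2-SVP in the gas phase wherever nothing else is named, with each barrier counted from the separated molecules. For this saddle point the calculation gives a 17.4 kcal/mol barrier in electronic energy above the separated molecules at ωB97M-V/def2-TZVP//B3LYP-D3(BJ)/def2-SVP in the gas phase.

From the second starting point the climb comes out as a 24.3 kcal/mol barrier in electronic energy above the complex of the two partners at ωB97M-V/def2-TZVP//B3LYP-D3(BJ)/def2-SVP in the gas phase.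

How far apart do the two starting points lie on the level that produced the geometries? Here, counted from the complex of the two partners the barrier in electronic energy at B3LYP-D3(BJ)/def2-SVP in the gas phase is 10.8 kcal/mol higher than counted from the separated molecules. Keep basis-set superposition in mind: with a double-zeta basis, partners that sit close use each other's basis functions, so the complex and the saddle point both come out a few kcal/mol too low relative to the separated molecules.

Now the structures stay put and the level changes. How far does the barrier move? Side by side, with the saddle point and the minima on both sides kept as optimised at B3LYP-D3(BJ)/def2-SVP, the barrier in electronic energy above the separated molecules in the gas phase comes to 7.3 kcal/mol at B3LYP-D3(BJ)/def2-SVP, 6.7 kcal/mol at PBE0-D3(BJ)/def2-SVP, 14.2 kcal/mol at ωB97X-D/6-311+G(d,p) and 17.4 kcal/mol at ωB97M-V/def2-TZVP.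

Taking the geometry's own level as the reference, in electronic energy in the gas phase, the change from B3LYP-D3(BJ)/def2-SVP to PBE0-D3(BJ)/def2-SVP//B3LYP-D3(BJ)/def2-SVP moves the barrier, counted from the separated molecules, by 0.5 kcal/mol, which counts as about the same. On that same reference, in electronic energy in the gas phase, the change from B3LYP-D3(BJ)/def2-SVP to ωB97X-D/6-311+G(d,p)//B3LYP-D3(BJ)/def2-SVP raises the barrier, counted from the separated molecules, by 6.9 kcal/mol.

Last come the continuum media, two models for each of two solvents. In the first pair, going from the gas phase to a conductor-like polarizable continuum model of acetonitrile at B3LYP-D3(BJ)/def2-SVP, in electronic energy, raises the barrier, counted from the separated molecules, by 4.6 kcal/mol, and going from the gas phase to the SMD (solvation model based on density) continuum model of acetonitrile at B3LYP-D3(BJ)/def2-SVP, in electronic energy, raises the barrier, counted from the separated molecules, by 4.2 kcal/mol. In the second pair, going from the gas phase to a conductor-like polarizable continuum model of toluene at B3LYP-D3(BJ)/def2-SVP, in electronic energy, raises the barrier, counted from the separated molecules, by 2.5 kcal/mol, and going from the gas phase to the SMD (solvation model based on density) continuum model of toluene at B3LYP-D3(BJ)/def2-SVP, in electronic energy, raises the barrier, counted from the separated molecules, by 2.5 kcal/mol.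

Where does the step lead? The step has a reaction energy of -54.6 kcal/mol in electronic energy between the minima at the two ends of the path at B3LYP-D3(BJ)/def2-SVP in the gas phase. The path ends on a reaction energy of -48.5 kcal/mol in electronic energy between the minima at the two ends of the path at ωB97M-V/def2-TZVP//B3LYP-D3(BJ)/def2-SVP in the gas phase.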